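`COC(=O)c1ccc([C:4]#[N+:8][C-:6](C)[CH:3]=[CH2:7])cc1`

A: Groups first. C4 carries a benzene ring with the methyl ester group para to it, and a triple bond ties C4 to N8, which bears the positive charge. C6 holds the formal negative charge, a methyl group and the vinyl group made of C3 and C7, with C7 as its methylene end.

B: Then draw the step.

A: It runs `COC(=O)c1ccc([C:4]#[N+:8][C-:6](C)[CH:3]=[CH2:7])cc1>>COC(=O)c1ccc([C:4]2=[N:8][C:6](C)=[CH:3][CH2:7]2)cc1`. The step drawn here, read from left to right, is a 1,5-electrocyclisation of a C-vinyl nitrile ylide.

B: Which bonds change?

A: C4-C7 forms. C3-C7 drops to a single bond and C6-C3 rises to a double bond, while C4-N8 goes from triple to double as drawn. The product holds a five-membered ring.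

B: That leaves questions. How long is C4-C7 at the saddle point?

A: The optimised saddle point shows C4-C7 measuring 2.45 Å at the transition state, and the path closes with C4-C7 measuring 1.51 Å at the product end of the path.

B: Before we go on, by bond order is meant the Wiberg bond order in the IAO basis, by charge the IAO charge, at B3LYP-D3(BJ)/def2-SVP. How far has the new bond come?

A: The calculation has a C4-C7 bond order of 0.31 at the transition state, and C4-C7 has made 24% of its change in bond order.

B: And the bonds of the old framework?

A: There the saddle point has a C3-C7 bond order of 1.59, a C6-C3 bond order of 1.30 and a C4-N8 bond order of 1.85. This is an early transition state.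

B: Does charge shift at the two closing atoms?

A: The calculation pairs C4 with a charge of -0.04 e at the reactant end of the path with C4 with a charge of 0.03 e at the transition state. At the other end it pairs C7 with a charge of -0.30 e at the reactant end of the path with C7 with a charge of -0.32 e at the transition state.

B: Is anything hiding along the way, such as a pause between stages?

A: The path has a single stage.

B: Now the energies. How high is the climb?

A: Unless the sentence names something else, read every energy as electronic energy at ωB97M-V/def2-TZVP on geometries from B3LYP-D3(BJ)/def2-SVP in the gas phase and every barrier as measured from the minimum at the reactant end of the path. The calculation arrives at a barrier that comes to 8.0 kcal/mol above the minimum at the reactant end of the path, in electronic energy at ωB97M-V/def2-TZVP//B3LYP-D3(BJ)/def2-SVP in the gas phase.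

B: Where does the step end?

A: It ends with a -54.0 kcal/mol reaction energy between the minima at the two ends of the path, in electronic energy at ωB97M-V/def2-TZVP//B3LYP-D3(BJ)/def2-SVP in the gas phase.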